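Which orientation of the azide across the alkene below has the lower barrier, and what sets the two transition states apart?

The azide is `N#CC[N:3]=[N+:9]=[N-:5]`. N3 carries the cyanomethyl group, N5 at the other end of the chain carries no group at all, and N9 stands between them. The alkene is `CC(C)(C)O[C:1](C)=[CH2:8]`. C1 bears the tert-butoxy group through its oxygen and also a methyl group, so it has no hydrogen, while C8 is a bare methylene end. Either end of the azide can meet either alkene carbon, and that is the fork. The two paths take their names from the nitrogen that C1 meets. On the substituted carbon at terminal nitrogen path, C1 meets N5 and C8 meets N3, as drawn here: `N#CC[N:3]=[N+:9]=[N-:5].CC(C)(C)O[C:1](C)=[CH2:8]>>CC(C)(C)O[C@@:1]1(C)[N:5]=[N:9][N:3](CC#N)[CH2:8]1`. There N3-C8 and N5-C1 form. On the substituted carbon at substituted nitrogen path, C1 meets N3 and C8 meets N5. There N3-C1 and N5-C8 form, and the product is `CC(C)(C)O[C@:1]1(C)[CH2:8][N:5]=[N:9][N:3]1CC#N`. Each product holds a ring of five atoms with three nitrogens in a row, and on both paths C1-C8 and N3-N9 each drop to a single bond.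

From the structures the forecaster reasoned that the oxygen on C1 would push electron density onto C8. It reasoned that C1 would then be the end able to support positive character. The forecaster thought that the cyanomethyl group would make the azide more electrophilic, with N5 as its electrophilic end. The forecaster expected that C8 would pair with N5 and C1 with N3. The reverse pairing should fight the natural polarization of both molecules. The forecaster expected that the substituted carbon at substituted nitrogen path would have the lower barrier. It thought that the groups on C1 would trim the margin somewhat.

Unless the sentence names something else, read every energy as electronic energy at ωB97M-V/def2-TZVP on geometries from B3LYP-D3(BJ)/def2-SVP in the gas phase and every barrier as measured from the separated molecules. On the ordering of the two barriers, the blind forecast that the substituted carbon at substituted nitrogen path would have the lower barrier holds: the barrier in electronic energy above the separated molecules at ωB97M-V/def2-TZVP//B3LYP-D3(BJ)/def2-SVP in the gas phase on the substituted carbon at terminal nitrogen path, 24.2 kcal/mol, is higher than that on the substituted carbon at substituted nitrogen path, 16.7 kcal/mol. The blind forecast of 4.0 kcal/mol for the gap by which the substituted carbon at substituted nitrogen path would lie below the other, both barriers taken in electronic energy above the separated molecules at ωB97M-V/def2-TZVP//B3LYP-D3(BJ)/def2-SVP in the gas phase, came out 3.5 kcal/mol too small.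

The next step is to follow each path to its saddle point and ask how far the new bonds have come. By bond order is meant the Wiberg bond order in the IAO basis, at B3LYP-D3(BJ)/def2-SVP. N3-C8 stands at 36% of its change in bond order at the transition state of the substituted carbon at terminal nitrogen path, and N5-C1 stands at 36% of its change in bond order. On the other path, N3-C1 stands at 19% of its change in bond order at the transition state of the substituted carbon at substituted nitrogen path, and N5-C8 stands at 45% of its change in bond order. For the place of these saddle points along the reaction, the transition state is early in both paths.

Set side by side, the substituted carbon at substituted nitrogen path is favoured over the substituted carbon at terminal nitrogen path, of the paths computed, and the barrier in electronic energy above the separated molecules at ωB97M-V/def2-TZVP//B3LYP-D3(BJ)/def2-SVP in the gas phase of the substituted carbon at substituted nitrogen path lies 7.5 kcal/mol below that of the substituted carbon at terminal nitrogen path.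

How even are the two forming bonds at each saddle point? N3-C8 at the transition state of the substituted carbon at terminal nitrogen path, 2.13 Å, and N5-C1, 2.15 Å, are about the same. N5-C8 at the transition state of the substituted carbon at substituted nitrogen path, 2.02 Å, is shorter than N3-C1, 2.40 Å, and at the transition state of the substituted carbon at substituted nitrogen path, N5-C8 is further along than N3-C1.

The two ring products remain to be compared: the reaction energy in electronic energy between the separate, relaxed molecules of the two sides at ωB97M-V/def2-TZVP//B3LYP-D3(BJ)/def2-SVP in the gas phase on the substituted carbon at terminal nitrogen path, -32.0 kcal/mol, and that on the substituted carbon at substituted nitrogen path, -31.1 kcal/mol, are about the same. The method that supplied the geometries gives a second pair of barriers: the barrier in electronic energy above the separated molecules at B3LYP-D3(BJ)/def2-SVP in the gas phase on the substituted carbon at substituted nitrogen path, 8.6 kcal/mol, is lower than that on the substituted carbon at terminal nitrogen path, 16.6 kcal/mol.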